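`[H]/N=[C:7](\[O:2]C)[NH:9][C:1](=C)C`

Four atoms, C1, O2, C7 and N9, make up the ring in which the bonds change at the saddle point of `[H]/N=[C:7](\[O:2]C)[NH:9][C:1](=C)C>>C=[C:1](C)[O:2]C.N=[C:7]=[NH:9]`. The class of this step gathers steps that start from one molecule, drawn from two public data sets and recomputed at one level, in each of which, as here, a carbon-oxygen bond forms, a carbon-nitrogen bond breaks, a carbon-oxygen bond breaks and a carbon-nitrogen single bond becomes a double bond. The sorting looks at the changing bonds and at which of them share an atom, at nothing beyond in the molecule; the members hold up to 10 non-hydrogen atoms.

The reactant is one open-chain molecule. C7 carries three nitrogen or oxygen neighbours: a nitrogen with one hydrogen through a double bond, the methoxy oxygen O2 through a single bond, and N9 through a single bond. N9 bears one hydrogen and links C7 to C1. C1 is an alkene carbon: it carries a methyl group and a double bond to a methylene end. O2 bears a methyl group and C7. Along the chain as drawn, N9 and C7 stand between C1 and O2.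

In this step C1-O2 forms. N9-C1 breaks, C7-O2 breaks, and N9-C7 rises to a double bond. One molecule gives two. In the enol ether `C=[C:1](C)[O:2]C`, C1 bears O2, its methyl group and its double bond to the methylene end, and O2 bears C1 and its methyl group. In the carbodiimide `N=[C:7]=[NH:9]`, C7 has a double bond to each of its two nitrogens, and N9 bears C7 and one hydrogen.

In this class one molecule passes through the saddle point; its barriers here are measured from the minimum at the reactant end of the path, at B3LYP-D3(BJ)/def2-SVP, on that level's own geometries and harmonic frequencies, the gas ideal at 1 atm, 298.15 K. Zero-point energy, thermal enthalpy and entropy all change on the way up; the first two changes, and minus the temperature times the third, make the electronic barrier a free energy of activation. In electronic energy the barrier is 79.3 kcal/mol, in free energy 76.2 kcal/mol: this step's correction comes to -3.1 kcal/mol. Four in five of 134 counted steps of the class show a correction from -4.4 kcal/mol to -1.5 kcal/mol, median -2.9 kcal/mol; this step's correction lies inside that range. For a further step of the class: its electronic barrier less 2.9 kcal/mol, margin 1.5 kcal/mol: enough in at least four of five counted steps. Checked on this step itself: 76.4 kcal/mol from the rule, 76.2 kcal/mol from the calculation, a distance of 0.2 kcal/mol, inside the margin.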